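The drawing `C/[C:5]([CH3:1])=[CH:9]/[CH:7]=[N:2]/c1cc(F)cc(F)c1>>C[C:5](=[CH2:1])/[CH:9]=[CH:7]\[NH:2]c1cc(F)cc(F)c1` places two methyl groups on C5, and the carbon of one of them, C1, carries H1, the hydrogen that moves. C5 is doubly bonded to C9, and C9, which bears one hydrogen, is singly bonded to C7. C7 bears one hydrogen as well and is doubly bonded to N2. The reactant is an aldimine of an unsaturated aldehyde. N2, the atom that receives H1, carries a phenyl ring with a fluorine atom on each of the two ring carbons meta to the carbon bound to nitrogen. The chain C1, C5, C9, C7, N2 connects the carbon that gives up the hydrogen with the nitrogen that takes it. In the one step drawn, H1-C1 breaks and H1-N2 forms. Along the same chain, C1-C5 rises to a double bond, C5-C9 drops to a single bond, C9-C7 rises to a double bond and C7-N2 drops to a single bond. The product is a dienamine in which C1 is a methylene end and N2 bears the former H1 beside its aryl ring. The numbers of 38 reactions of our own computing, each, as drawn, a [1,5] sigmatropic shift of hydrogen from a methyl group, cis to the imine carbon and facing the lone pair of nitrogen, to the nitrogen of a 1-azadiene, giving a dienamine, stand together on a card (a summary in numbers, counted over reactions of one class) of this reaction's class; all of them start from an aldimine of 3-methylbut-2-enal with a carbon group on nitrogen or an N-methyl aldimine of a 2-substituted 3-methylbut-2-enal. All energies here are electronic, at ωB97M-V/def2-TZVP//B3LYP-D3(BJ)/def2-SVP in the gas phase, and a barrier is measured from the minimum at the reactant end of the path. Half of the card's barriers lie under 28.9 kcal/mol, half over it; the middle eight tenths reach from 28.1 kcal/mol to 29.5 kcal/mol. With each member left out in turn, the median of the others misses its barrier by 0.5 kcal/mol on the mean and comes within two kcal/mol for 100% of them. The other members' median gives this reaction 28.9 kcal/mol. This reaction's barrier from the calculation itself is 29.0 kcal/mol. The range of eight in ten of the card's barriers has this one inside it. The estimate is 0.1 kcal/mol too low; this miss is smaller than the card's mean error, 0.5 kcal/mol. At the saddle point, H1-N2 spans 1.31 Å to 1.33 Å over the card's middle eight tenths, is estimated at 1.32 Å and calculated at 1.32 Å; H1-C1 spans 1.39 Å to 1.41 Å over the card's middle eight tenths, is estimated at 1.40 Å and calculated at 1.40 Å.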